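Read the drawing first: `O=c1o[cH:3][cH:7][cH:8][cH:1]1.C[Se][CH:9]=[CH2:2]>>C[Se][C@H:9]1[C@@H:1]2C(=O)O[C@@H:3]([CH:7]=[CH:8]2)[CH2:2]1`. The ring partner `O=c1[cH:1][cH:8][cH:7][cH:3]o1` is a six-membered lactone, with C1 next to the carbonyl carbon and C3 next to the ring oxygen. The alkene partner `[CH2:2]=[CH:9][Se]C` has a bare methylene end, C2, and its other carbon, C9, carries the methylseleno group. Two bonds form in the step: C1-C9 and C3-C2. The group therefore stands on an atom that gains a bond. In the other member the alkene is `[CH2:2]=[CH:9]c1ccc(C)cc1`: the 4-methylphenyl group takes the place of the methylseleno group on C9, and nothing else in the drawing differs.

The forecaster reasoned that the selenium lone pairs should push up the highest occupied orbital of the alkene more strongly than an aryl ring would. It reasoned that this would make the selenide the better partner for a lactone diene that it thought electron-poor. The forecaster argued that the aryl ring would help through conjugation but leave a wider orbital gap. The forecaster judged that the electronic advantage of selenium should outweigh the size of the group. It concluded that the methylseleno member would have the lower barrier, and that the gap between the two would be a moderate one.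

The setting, unless another is named: electronic energy, ωB97M-V/def2-TZVP//B3LYP-D3(BJ)/def2-SVP, the gas phase; a barrier is measured from the separated molecules. The blind forecast that the methylseleno member would have the lower barrier does not hold: the barrier in electronic energy above the separated molecules at ωB97M-V/def2-TZVP//B3LYP-D3(BJ)/def2-SVP in the gas phase for the 4-methylphenyl member, 18.0 kcal/mol, is lower than that for the methylseleno member, 20.4 kcal/mol. As for the size of the gap, the blind forecast of 3.0 kcal/mol for the gap by which the methylseleno member would lie below the other, both barriers taken in electronic energy above the separated molecules at ωB97M-V/def2-TZVP//B3LYP-D3(BJ)/def2-SVP in the gas phase, came out 5.4 kcal/mol too large. In the calculation, the barrier in electronic energy above the separated molecules at ωB97M-V/def2-TZVP//B3LYP-D3(BJ)/def2-SVP in the gas phase of the methylseleno member lies 2.4 kcal/mol above that of the 4-methylphenyl member. The barrier in electronic energy above the separated molecules at B3LYP-D3(BJ)/def2-SVP in the gas phase for the 4-methylphenyl member, 13.3 kcal/mol, is lower than that for the methylseleno member, 15.2 kcal/mol.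

Now to the two transition states. Charges are IAO charges and bond orders are Wiberg bond orders in the IAO basis, at B3LYP-D3(BJ)/def2-SVP. The group stands on C9. The next bond to ask about is C1-C9. C1-C9 at the transition state of the methylseleno member, 2.64 Å, is longer than that bond at the transition state of the 4-methylphenyl member, 2.51 Å. The other new bond, C3-C2, sits at the methylene end of the alkene. C3-C2 at the transition state of the methylseleno member, 1.93 Å, is shorter than that bond at the transition state of the 4-methylphenyl member, 1.98 Å. Within the methylseleno member, C3-C2 is further along than C1-C9 at the transition state of the methylseleno member, and the other member reads alike: at the transition state of the 4-methylphenyl member, C3-C2 is further along than C1-C9. The transition state is early in both members.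

Now the charges on the two ends of C1-C9. The charge on C9 at the transition state of the methylseleno member, -0.27 e, is more negative than that at the transition state of the 4-methylphenyl member, -0.11 e, and the charge on C1 at the transition state of the methylseleno member, -0.24 e, is more negative than that at the transition state of the 4-methylphenyl member, -0.21 e. The two members are about the same in the charge on C3 and the charge on C2, all at the transition state.

Both members close to a bridged lactone, the methylseleno one to `C[Se][C@@H]1C[C@@H]2C=C[C@H]1C(=O)O2`. For the end of the step, the reaction energy in electronic energy between the separate, relaxed molecules of the two sides at ωB97M-V/def2-TZVP//B3LYP-D3(BJ)/def2-SVP in the gas phase for the 4-methylphenyl member, -29.1 kcal/mol, is higher than that for the methylseleno member, -30.2 kcal/mol.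

Does the C1-C9 distance go along with the barrier here?

In this pair the lower barrier in electronic energy above the separated molecules at ωB97M-V/def2-TZVP//B3LYP-D3(BJ)/def2-SVP in the gas phase goes with the shorter C1-C9 distance at the transition state.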